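What sits on the reacting atoms? In `C[C@H:1]1[C:6](=[O:3])[CH2:2][CH:7]=[C:9]1C1CC1>>C/[CH:1]=[C:9](\C1CC1)[CH:7]=[CH2:2].[C-:6]#[O+:3]`, the five-membered ring runs through C1, C6, C2, C7 and C9. C1 carries a methyl group and one hydrogen, C9 carries a cyclopropyl group, C2 is a methylene, and C7 bears one hydrogen. C6 is the carbonyl carbon, with O3 on it, and its ring neighbours are C1 and C2. What has to change? Two bonds break, C1-C6 and C2-C6, and the carbonyl unit leaves as carbon monoxide. C1-C9 rises to a double bond, C7-C2 rises to a double bond, C6-O3 rises to a triple bond, and C9-C7 drops to a single bond. The step drawn here, read from left to right, is a cheletropic loss of carbon monoxide from a cyclic ketone to a diene.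

The saddle point and the minima on both sides were optimised at B3LYP-D3(BJ)/def2-SVP, and every other level here is a single point on those geometries. Three questions stay open. How high is the barrier? What does each other level give on the same structures? By how much does each of those figures differ from the first?

The level is B3LYP-D3(BJ)/def2-SVP in the gas phase and the energies are given in electronic energy, unless something else is named; a barrier is counted from the reactant at its lowest located minimum. The starting figure for the step is a barrier in electronic energy above the reactant at its lowest located minimum at B3LYP-D3(BJ)/def2-SVP in the gas phase that comes to 52.7 kcal/mol. Does that figure depend on the basis set? With the same functional and another basis set, the calculation gives a barrier in electronic energy above the reactant at its lowest located minimum at B3LYP-D3(BJ)/6-31G(d)//B3LYP-D3(BJ)/def2-SVP in the gas phase that comes to 51.0 kcal/mol. Does it depend on the functional? Keeping that basis set and exchanging the functional brings a barrier in electronic energy above the reactant at its lowest located minimum at M06-2X/6-31G(d)//B3LYP-D3(BJ)/def2-SVP in the gas phase that comes to 54.7 kcal/mol. And if functional and basis set are both exchanged? Then comes a barrier in electronic energy above the reactant at its lowest located minimum at ωB97M-V/def2-TZVP//B3LYP-D3(BJ)/def2-SVP in the gas phase that comes to 55.8 kcal/mol.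

What of the two ends of the step, with carbon monoxide gone? The starting figure here is a reaction energy in electronic energy between the separate, relaxed molecules of the two sides at B3LYP-D3(BJ)/def2-SVP in the gas phase that comes to 30.6 kcal/mol. With the basis set exchanged, the step shows a reaction energy in electronic energy between the separate, relaxed molecules of the two sides at B3LYP-D3(BJ)/6-31G(d)//B3LYP-D3(BJ)/def2-SVP in the gas phase that comes to 30.1 kcal/mol. With the functional exchanged as well, the step shows a reaction energy in electronic energy between the separate, relaxed molecules of the two sides at M06-2X/6-31G(d)//B3LYP-D3(BJ)/def2-SVP in the gas phase that comes to 29.1 kcal/mol. The last entry is a reaction energy in electronic energy between the separate, relaxed molecules of the two sides at ωB97M-V/def2-TZVP//B3LYP-D3(BJ)/def2-SVP in the gas phase that comes to 25.9 kcal/mol.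

Back to the barrier, and to the size of each difference. Take the exchanged basis set again: in electronic energy in the gas phase, the change from B3LYP-D3(BJ)/def2-SVP to B3LYP-D3(BJ)/6-31G(d)//B3LYP-D3(BJ)/def2-SVP lowers the barrier, counted from the reactant at its lowest located minimum, by 1.7 kcal/mol. Next, the exchanged functional: in electronic energy in the gas phase, the change from B3LYP-D3(BJ)/def2-SVP to M06-2X/6-31G(d)//B3LYP-D3(BJ)/def2-SVP raises the barrier, counted from the reactant at its lowest located minimum, by 2.0 kcal/mol. And where both are exchanged, in electronic energy in the gas phase, the change from B3LYP-D3(BJ)/def2-SVP to ωB97M-V/def2-TZVP//B3LYP-D3(BJ)/def2-SVP raises the barrier, counted from the reactant at its lowest located minimum, by 3.1 kcal/mol.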